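Trust nothing that cannot be read off the drawing, so begin with the drawing. The reaction as drawn is `CC(C)(C)O[C:9](=[CH2:3])[CH2:7][Se@@:5](C)=[O:6]>>CC(C)(C)O[C:9]([CH2:3][O:6][Se:5]C)=[CH2:7]`. On the left, Se5 carries a methyl group and a double bond to O6, and it is tied to the methylene carbon C7. C7 is joined to C9, and C9 bears the tert-butoxy group through its oxygen and a double bond to the terminal methylene carbon C3. On the right, O6 stands between C3 and Se5, Se5 keeps its methyl group, and C9 keeps the tert-butoxy group with its double bond now going to C7.

As drawn, from left to right, this step is a [2,3]-sigmatropic rearrangement of an allylic sulfoxide or selenoxide (the Mislow-Evans type).

Lay the two structures side by side and the list of changes can be read off. C3-O6 forms and C7-Se5 breaks. C9-C7 rises to a double bond. C3-C9 drops to a single bond. Se5-O6 drops to a single bond. Two atoms deserve watching: O6, which must reach C3, and C7, which must let go of Se5. Neither structure says how high the climb is or where along the way the saddle point sits.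

Any figure needs its terms. The level is B3LYP-D3(BJ)/def2-SVP in the gas phase and the energies are given in electronic energy, unless something else is named; a barrier is counted from the minimum at the reactant end of the path. By bond order is meant the Wiberg bond order in the IAO basis.

How far is O6 from C3, and how far is C7 from Se5, partway up the climb? At 24% of the stretch of the path in which the bonds change the electronic energy at B3LYP-D3(BJ)/def2-SVP in the gas phase is 7.1 kcal/mol above the minimum at the reactant end of the path, with C3-O6 at 2.47 Å (bond order 0.13), C7-Se5 at 2.34 Å (0.59).

Where does the transition state lie? The transition state comes at 50% of the stretch of the path in which the bonds change.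

And by bond order, how much of the change in C3-O6 and C7-Se5 has been made there? The two forming and breaking bonds have made 41% of their change in bond order at the transition state, on average: by that measure (under 40% early, over 60% late) it is central; where it lies on the way, in per cent of the stretch, is another measure.

How high is that saddle point, and what does a second level of theory make of it? The calculation gives a barrier in electronic energy above the minimum at the reactant end of the path at B3LYP-D3(BJ)/def2-SVP in the gas phase that comes to 10.4 kcal/mol. Beside it stands a barrier in electronic energy above the minimum at the reactant end of the path at ωB97M-V/def2-TZVP//B3LYP-D3(BJ)/def2-SVP in the gas phase that comes to 19.0 kcal/mol.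

What remains of C7-Se5 beyond the saddle point, and what has become of C3-O6? At 96% of the stretch of the path in which the bonds change the electronic energy at B3LYP-D3(BJ)/def2-SVP in the gas phase is 6.4 kcal/mol below the minimum at the reactant end of the path, with C3-O6 at 1.51 Å (bond order 0.88), C7-Se5 at 2.84 Å (0.06). The point at 96% of that stretch is not the path's end: its energy stands 12.7 kcal/mol above the minimum at the product end of the path. The step comes out with a reaction energy in electronic energy between the minima at the two ends of the path at B3LYP-D3(BJ)/def2-SVP in the gas phase that comes to -19.1 kcal/mol.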